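`CC(C)(C)[S:3]C.C[C:6](=[O:7])[O:5][OH:2]>>CC(C)(C)[S@@:3](C)=[O:2].C[C:6]([OH:7])=[O:5]`

Of the oxygen atoms of the peracid group, whose charge changes most on the way to the transition state?

A thioether carrying a methyl and a tert-butyl group on sulfur meets peracetic acid; the products are the sulfoxide and acetic acid. As drawn, S3-O2 forms, H2-O7 forms, O2-H2 breaks and O2-O5 breaks. In the calculation at either end of the path the molecules lie side by side in one complex.

The IAO charges on the named atoms, at B3LYP-D3(BJ)/def2-SVP, in e, each at the reactant end of the path, at the transition state and at the product end: S3 0.09, 0.35, 1.00; O2 -0.35, -0.44, -0.84; H2 0.32, 0.34, 0.34; O5 -0.18, -0.33, -0.51; C6 0.53, 0.52, 0.53; O7 -0.45, -0.52, -0.48.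

O5 is the inner oxygen of the peroxide link, bonded to the acyl carbon C6 on one side and to the hydroxyl oxygen O2 on the other, and among the named atoms O5 has become more negative by 0.15 e on the way to the transition state, more than any other. S3 is the sulfur of the thioether, sitting between the methyl group and the tert-butyl group, and among the named atoms S3 has become more positive by 0.26 e on the way to the transition state, more than any other. Of the whole shift in charge on the named atoms the larger part lies after the transition state.

Again reactant end, transition state, product end of the path: the Wiberg orders (IAO basis, at B3LYP-D3(BJ)/def2-SVP) of the bonds that change: S3-O2 0.06, 0.41, 1.11; H2-O7 0.00, 0.12, 0.68; O2-H2 0.75, 0.74, 0.18; O2-O5 0.97, 0.54, 0.00; O5-C6 1.07, 1.30, 1.70; C6-O7 1.79, 1.60, 1.18.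

O2-O5 is the peroxide bond of the peracid and O2-H2 is the bond from the outer oxygen to its hydrogen; of the bonds that form or break, O2-O5, which breaks, has come furthest at the transition state, 45% of its change in bond order, and O2-H2, which breaks, least, 2%. Reactant end of the path, transition state, product end: in that order, the sum of the Wiberg orders of the changing bonds that end at one atom: O5 (O2-O5 and O5-C6): 2.04, 1.84, 1.70, the transition state's neither the lowest nor the highest of the three by as much as 0.10.

For the delivery of O2 to the sulfur the calculation gives a 13.6 kcal/mol barrier in electronic energy above the separated molecules at ωB97M-V/def2-TZVP//B3LYP-D3(BJ)/def2-SVP in the gas phase.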